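Of the reaction `CC(=O)[N-:3]/[N+:6](C)=[N:1]/C.CO/[CH:8]=[CH:7]/C>>CO[C@H:8]1[N:1](C)[N:6](C)[N:3](C(C)=O)[C@@H:7]1C`, the bonds that have to be made are N1-C8 and N3-C7, and those that have to be undone as double bonds are N1-N6 and C8-C7: N1-N6 drops to a single bond, and C8-C7 drops to a single bond. As drawn, from left to right, this step is a 1,3-dipolar cycloaddition of an azimine to an alkene.

The azimine is `C/[N:1]=[N+:6](\C)[N-:3]C(C)=O`, a chain of three nitrogen atoms running N3, N6, N1. As drawn, N3 carries the formal negative charge and an acetyl group, whose carbonyl carbon is bonded directly to N3. N6, the central atom of the chain, carries the formal positive charge and a methyl group. N1, at the other end of the chain, carries a methyl group and is doubly bonded to N6.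

The alkene is `C/[CH:7]=[CH:8]/OC`, and its two carbon atoms are C8 and C7. C8 bears a methoxy group, attached through its oxygen atom, and one hydrogen atom. C7 bears a methyl group and one hydrogen atom. The methoxy and methyl groups stand trans across the double bond as drawn.

The labels fix the pairing of the ends. N1, the end with the methyl group, goes to C8, the carbon with the methoxy group. N3, the end with the acetyl group, goes to C7, the carbon with the methyl group.

The product is `CO[C@@H:8]1[C@@H:7](C)[N:3](C(C)=O)[N:6](C)[N:1]1C`. It is a saturated five-membered ring of three nitrogen atoms and two carbon atoms, in the sequence C8, N1, N6, N3, C7, with C7 bonded back to C8. Every substituent stays on its atom: the methoxy group on C8, methyl groups on C7, N1 and N6, and the acetyl group on N3, with its carbonyl group intact. N1, N6 and N3 each have three single bonds in the product, and the drawing shows formal charges on none of them. C8 and C7 each keep one hydrogen atom and are drawn as stereocentres with defined configuration.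

Counted from the complex of the two partners, the energies are electronic, at B3LYP-D3(BJ)/def2-SVP in the gas phase; how far a bond has come is measured by the share made of its change in Wiberg bond order from end to end of the path. The path computed for this step runs through the exo saddle point, though the endo one is lower in energy. Endo and exo go by the alkene's methyl group here, and not by its ether group. 21.2 kcal/mol is the barrier, -27.0 kcal/mol the reaction energy. The saddle point in numbers: N1-C8 2.07 Å (bond order 0.42) and N3-C7 2.06 Å (bond order 0.41). The 45 steps of its class, computed alike, have a median of 39% for how far the two forming bonds have come at the saddle point, and eight of ten lie between 35% and 41%; here it is 42% on the mean: this step lies at the upper edge of that span, within a point of its end. Cut in two at their median reaction energy, -26.9 kcal/mol, these steps part so: the more downhill half has its saddle points at a median of 38%, the other half at 40%: in this class the bonds have come less far at the saddle points of the more downhill steps; this step is of the more downhill half. Over 87 classes computed alike the classes' saddle points lie at a median of 27% in the most downhill third of the classes, by their median reaction energies (-107.9 kcal/mol to -31.5 kcal/mol), of 39% in the middle third and of 51% in the third at the uphill end (-9.5 kcal/mol to +39.7 kcal/mol); this step's class, at -26.9 kcal/mol, stands in the middle third; for related steps textbooks know this direction, the more downhill the earlier the saddle point, as the Hammond postulate. Within 4 points of the median of this step's class: there lie eight of ten or more of its steps, and so much a next step of the class has to allow for; less far the more downhill that next step is.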